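What does it take, in bonds and in energy, to go from left to right in `COC[C:7]#[N+:10][CH-:8]/[CH:4]=[C:5](/C)[CH3:3]>>COC/[CH:7]=[N:10]/[CH:8]=[CH:4]\[C:5](C)=[CH2:3]`?

As drawn, from left to right, this step is a [1,6] shift of hydrogen from a methyl group, cis to the dipole on the far carbon of the vinyl group, to the nitrile carbon of a C-vinyl nitrile ylide, giving a 2-azatriene.

Let us read the board atom by atom. On the left, H3 sits on C3, a methyl carbon attached to C5. C5 also carries a second methyl group and is double-bonded to C4. C4 is joined to C8, the carbon with the formal negative charge, and C8 is joined to the positively charged N10. N10 is triple-bonded to C7, which carries the methoxymethyl group. On the right, C7 holds the former H3 and C3 has become a methylene end. One bond forms, H3-C7, and one breaks, H3-C3. The chain between them changes as well: C3-C5 rises to a double bond, C4-C8 rises to a double bond, C5-C4 drops to a single bond, and C7-N10 drops to a double bond.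

That leaves us with open questions. Where does H3 stand at the saddle point? Has one of its two bonds come further than the other? What has the carbon chain done by then? What charge does the hydrogen carry on its way across?

A word on terms: the bond orders are of Wiberg's kind, in the IAO basis and the charges are IAO charges, at B3LYP-D3(BJ)/def2-SVP. The optimised saddle point has lengths of 1.40 Å for H3-C7 and 1.31 Å for H3-C3 at the transition state, and it carries a single imaginary frequency of 1115i cm-1. For comparison, the two end points of the path have H3-C3 measuring 1.11 Å at the reactant end of the path and H3-C7 measuring 1.11 Å at the product end of the path.

How far has each bond come? H3-C7 has made 44% of its change in bond order at the transition state, and H3-C3 has made 45% of its change in bond order. Put as a plain statement, at the transition state, H3-C3 and H3-C7 are about equally far along. Placing the whole structure on the path, the transition state is central, and the path has a single stage.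

Now the carbon chain. At the saddle point we find a bond order of 1.25 for C3-C5 at the transition state, a bond order of 1.31 for C4-C8 and a bond order of 1.51 for C5-C4. The bond between C8 and N10 is drawn single on both sides, and the calculation assigns it a bond order of 1.42 for N10-C8.

Next, the travelling hydrogen. The calculation places a charge of 0.13 e on H3 at the reactant end of the path and a charge of 0.13 e on H3 at the transition state. Its old carbon has a charge of -0.40 e on C3 at the reactant end of the path and a charge of -0.36 e on C3 at the transition state, and its new carbon has a charge of -0.07 e on C7 at the reactant end of the path and a charge of 0.00 e on C7 at the transition state.

How high is the climb? For all that comes now, the level is ωB97M-V/def2-TZVP//B3LYP-D3(BJ)/def2-SVP in the gas phase, the energies are given in electronic energy and a barrier is counted from the reactant at its lowest located minimum, unless something else is named. The computed step has a barrier of 16.1 kcal/mol at ωB97M-V/def2-TZVP//B3LYP-D3(BJ)/def2-SVP in the gas phase, in electronic energy, above the reactant at its lowest located minimum. And where does it end? The step closes with a -24.4 kcal/mol reaction energy at ωB97M-V/def2-TZVP//B3LYP-D3(BJ)/def2-SVP in the gas phase, in electronic energy, between the reactant and the product, each at its lowest located minimum.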